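Start with what the drawing gives you, the groups on and next to the reacting atoms: `CC[S@@:4](=O)[O:1][CH2:7][C:8]#[C:9]Cc1ccccc1>>CC[S:4](=O)(=[O:1])[C:9](Cc1ccccc1)=[C:8]=[CH2:7]`. The step drawn here, read from left to right, is a [2,3] rearrangement of a propargyl sulfinate to an allenyl sulfone.

What do you see at sulfur? In the reactant, S4 carries an ethyl group, one doubly bonded oxygen and O1, and the drawing marks S4 as a stereocentre. O1 links S4 to C7, a methylene carbon. C7 is bonded to C8, and C8 is joined by a triple bond to C9. What sits on C9? A benzyl group. C8 bears no substituent at all.

Now turn to the product. S4 there has an ethyl group, two doubly bonded oxygens, one of them O1, and a bond to C9; the drawing gives it no stereo mark. The three carbons make up an allene, with C7 as its methylene end and C9 bearing the benzyl group and S4.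

Which bonds change? The new bond C9-S4 forms, and C7-O1 breaks. What happens at O1 and S4? O1-S4 rises to a double bond. And along the carbon chain? C8-C7 rises to a double bond, while C9-C8, a triple bond in the reactant, is drawn as a double bond in the product. What shape do the reacting atoms take at the saddle point? They form a ring of five atoms.

A solvent model enters by single points alone, on the geometries optimised in the gas phase; one level serves throughout, B3LYP-D3(BJ)/def2-SVP, and the energies are electronic; barriers are heights above the reactant at its lowest located minimum. The barrier of this step is 29.2 kcal/mol in the gas phase, 28.8 kcal/mol in a conductor-like polarizable continuum model of acetonitrile; the shift with the change of medium is -0.4 kcal/mol. With 85 steps of this class counted, the median shift of the barrier is -1.9 kcal/mol; eight of ten lie between -3.0 kcal/mol and -1.3 kcal/mol; this step is not one of the counted; it lies above that span. Should a further step of the class come up, the barrier in the conductor-like model of acetonitrile is estimated as the one in the gas phase less 1.9 kcal/mol, plus or minus 1.1 kcal/mol (so far does the span reach from its median); that margin is on the change of medium alone; with 1.1 kcal/mol of margin on 1.9 kcal/mol, eight cases of ten share the sign of the shift, while its size runs from -3.0 kcal/mol to -1.3 kcal/mol: which way is settled, how far is not. Taking this step as the case, 29.2 kcal/mol less 1.9 kcal/mol is 27.3 kcal/mol; in the conductor-like model of acetonitrile the calculation finds 28.8 kcal/mol, a distance of 1.5 kcal/mol, outside the margin; had nothing been taken off, only 0.4 kcal/mol would lie between the two: this step is served better without the rule. Oxidised sulfur needs a larger basis than def2-SVP. B3LYP-D3(BJ)/def2-SVP puts this step's gas-phase barrier too high: on the same geometries ωB97M-V/def2-TZVP gives 24.0 kcal/mol.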